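Which bonds change in the step `COC(=O)O[C:9]1=[CH:3][C@H:8](c2ccccc2)[N:1]=[N:2][CH2:6]1>>COC(=O)O[C:9](/[CH:3]=[CH:8]/c1ccccc1)=[CH2:6].[N:1]#[N:2]`, and how high is its barrier?

C8-N1 and C6-N2 have to break, and these are the only two bonds that break. No bond forms between atoms that are apart in the reactant. The other four changes are changes of order between atoms that stay bonded: C8-C3 rises to a double bond, C9-C6 rises to a double bond, C3-C9 drops to a single bond, and N2-N1 rises to a triple bond.

Now the reactant, atom by atom. `COC(=O)O[C:9]1=[CH:3][C@H:8](c2ccccc2)[N:1]=[N:2][CH2:6]1` is a six-membered ring, and going round it one meets C9, C3, C8, N1, N2 and C6, and then C9 again. C9 and C3 share the carbon-carbon double bond of the ring, and N1 and N2 share its nitrogen-nitrogen double bond. C9 bears the oxygen of the methyl carbonate group, C3 bears one hydrogen, C8 bears the phenyl group and one hydrogen and is the stereocentre of the ring, and C6 is a methylene carbon. Each nitrogen has one bond to a ring carbon: N1 to C8 and N2 to C6.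

Cutting both carbon-nitrogen bonds frees the two nitrogen atoms as dinitrogen, `N#N`. What stays behind is a chain of four carbons, in the order C6, C9, C3, C8. The double bond of the reactant stands between the two middle carbons of that chain, and in the product the two double bonds stand at its ends. The diene `[CH2:6]=[C:9](/[CH:3]=[CH:8]/c1ccccc1)OC(=O)OC` has C6 as a terminal methylene carbon bonded doubly to C9, and C9 still bears the carbonate oxygen. The stereocentre at C8 is gone in the product, where the double bond between C3 and C8 is drawn trans and the phenyl group stands on C8. No hydrogen changes its atom: C3 keeps one, C8 keeps one and C6 keeps two. The carbonate group and the phenyl group have no bond among the changes listed above.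

No structure was relaxed in a solvent: each number there rests on single points at the gas-phase geometries and is set against the gas phase; energies are electronic, at B3LYP-D3(BJ)/def2-SVP, the barrier counted from the minimum at the reactant end of the path; 0.5 kcal/mol or less counts as about the same. The calculation finds a barrier of 6.7 kcal/mol in the gas phase. In acetonitrile the conductor-like model raises the barrier by 0.6 kcal/mol and SMD raises it by 1.2 kcal/mol. In toluene the conductor-like model raises the barrier by 0.3 kcal/mol and SMD raises it by 0.8 kcal/mol: the first counts as about the same as in the gas phase. Between the two solvents in the conductor-like model the barrier differs by 0.3 kcal/mol, which counts as about the same. By charge is meant the IAO charge. The labelled atoms are C9, C3, C8, N1, N2 and C6, the ring atoms of the reactant as drawn: C8-N1 and C6-N2 break, C8-C3 rises to a double bond, C9-C6 rises to a double bond, C3-C9 drops to a single bond and N2-N1 rises to a triple bond. Signs aside, the labelled atoms bear about as much charge at the transition state as at the reactant end of the path. Take 100 steps computed alike whose labelled atoms bear about as much charge, signs aside, at the transition state: acetonitrile in the conductor-like model lowers the barrier in 51 of them, leaves it about the same in 33 and raises it in 16; this step is among the 16 with the higher barrier; in SMD acetonitrile raises this step's barrier.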